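Look at the drawn structures with me. The reactant is `Cc1[n:6][cH:1][c:3]([OH:8])[nH:9]1`, a five-membered ring with two nitrogens. C3 carries the hydroxyl group through O8 and sits next to N9, the nitrogen that bears a hydrogen. C1 carries only a hydrogen and sits between C3 and N6. A methyl group stands on the carbon between the two nitrogens, away from the reacting atoms.

What has to happen? The product is `CC1=[N:6][C@@H:1]([OH:8])[C-:3]=[NH+:9]1`. C1-O8 forms and C3-O8 breaks, so the hydroxyl group moves from one ring carbon to its neighbour. As drawn, C1 ends with four single bonds, one of them to its hydrogen. C3 ends with a formal negative charge and N9 with a formal positive charge. At the transition state C1, C3 and O8 make a ring of three atoms.

What would you guess from the structures alone? A forecaster who saw only these structures expected the step to be strongly uphill. The forecaster reasoned that the flat ring gives up its special stabilization and that charge is separated with no surroundings to soften it. It reasoned that a product lying so high should put the transition state late, with the hydroxyl group largely handed over. The forecaster pictured O8 bridging the two carbons, and it thought that such a bridge would keep making and breaking coupled, so that the two bonds should change together. It expected a single event with no intermediate. The forecaster judged that the lost stabilization, the separated charge and the cost of the oxygen bridge should add up to the barrier of a difficult thermal rearrangement.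

Now we walk the path, and we need two conventions. On energies: unless something else is named, an energy here is an electronic energy at B3LYP-D3(BJ)/def2-SVP in the gas phase, and a barrier is counted from the minimum at the reactant end of the path. On bonding: by bond order is meant the Wiberg bond order in the IAO basis, by charge the IAO charge.

How high is the top? The calculation gives a barrier of 88.6 kcal/mol in electronic energy above the minimum at the reactant end of the path at B3LYP-D3(BJ)/def2-SVP in the gas phase. Beside it stands a barrier of 82.5 kcal/mol in electronic energy above the minimum at the reactant end of the path at ωB97M-V/def2-TZVP//B3LYP-D3(BJ)/def2-SVP in the gas phase. On the height, the blind forecast of 75.0 kcal/mol for the barrier in electronic energy above the minimum at the reactant end of the path at B3LYP-D3(BJ)/def2-SVP in the gas phase came out 13.6 kcal/mol too low.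

Where on the path is that top? On this question, the blind forecast that the transition state would be late does not hold: judged by how far the bond changes have come, the transition state is central.

Step just past the summit and watch O8 between its two carbons. There the calculation shows that 48% into the stretch of the path in which the bonds change, the electronic energy at B3LYP-D3(BJ)/def2-SVP in the gas phase stands at 85.9 kcal/mol above the minimum at the reactant end of the path; C1-O8 is 1.63 Å long (bond order 0.71), C3-O8 is 1.76 Å long (0.51).

Which of the two bonds to oxygen moves when? On the sequence, the blind forecast that the two bonds would change together along the path has the numbers leaning against it: just past the summit they put the forming of C1-O8 ahead of the breaking of C3-O8, though not by enough on every measure for a firm call.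

Does the path pause anywhere between its two ends? On its shape, the forecast that the path would run in one stage holds: the path runs in one stage.

Now go to the product end and look once again at the two distances from O8, and at the energy that remains. In the calculation, 99% into the stretch of the path in which the bonds change, the electronic energy at B3LYP-D3(BJ)/def2-SVP in the gas phase stands at 63.4 kcal/mol above the minimum at the reactant end of the path; C1-O8 is 1.42 Å long (bond order 0.96), C3-O8 is 2.27 Å long (0.09).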